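The question: how high are the barriers of the two orientations in which the dipole `[CH:5]#[N+:1][NH-:4]` can add to the alkene `CCC(=O)[C:9](C)=[CH2:3]`, and what distinguishes their transition states?

Start with the structures. The dipole is a chain of three atoms: C5 at one end carries one hydrogen, the central N1 has a formal positive charge, and N4 at the other end carries one hydrogen and a formal negative charge. In the alkene the double bond joins C3 and C9. C3 is a methylene end with no group on it. C9 bears two groups, a methyl group and a propanoyl group, and the carbonyl carbon of the propanoyl group is bonded directly to C9. Each end of the dipole can meet each end of the alkene, and that gives the fork. In the substituted carbon at carbon path, `[CH:5]#[N+:1][NH-:4].CCC(=O)[C:9](C)=[CH2:3]>>CCC(=O)[C@@:9]1(C)[CH:5]=[N:1][NH:4][CH2:3]1`, C5-C9 and N4-C3 form. In the substituted carbon at nitrogen path, `[CH:5]#[N+:1][NH-:4].CCC(=O)[C:9](C)=[CH2:3]>>CCC(=O)[C@@:9]1(C)[NH:4][N:1]=[CH:5][CH2:3]1`, C5-C3 and N4-C9 form. Two bonds form on either path, the double bond C9-C3 drops to a single bond, the triple bond C5-N1 drops to a double bond, and the product holds a ring of five atoms.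

The forecaster reasoned that the alkene would be electron-poor and that the filled orbital of the dipole would feed its empty orbital. That filled orbital should be concentrated on C5, and the empty orbital should be concentrated on C3. The empty orbital would have less weight on C9, which would be shared with the carbonyl group. The forecaster argued that joining C5 to C3 and N4 to C9 would give the best match. The forecaster judged that C9 with its two groups would be better attached to N4 than to C5. The forecaster expected that the substituted carbon at nitrogen path would have the lower barrier. It also guessed a size for the gap between the two barriers.

Unless something else is named, an energy here is an electronic energy at ωB97M-V/def2-TZVP on geometries from B3LYP-D3(BJ)/def2-SVP in the gas phase and a barrier is counted from the separated molecules. On the two barriers, the blind forecast that the substituted carbon at nitrogen path would have the lower barrier holds: the barrier in electronic energy above the separated molecules at ωB97M-V/def2-TZVP//B3LYP-D3(BJ)/def2-SVP in the gas phase on the substituted carbon at carbon path, 7.0 kcal/mol, is higher than that on the substituted carbon at nitrogen path, 4.1 kcal/mol. The blind forecast of 2.5 kcal/mol for the gap by which the substituted carbon at nitrogen path would lie below the other, both barriers taken in electronic energy above the separated molecules at ωB97M-V/def2-TZVP//B3LYP-D3(BJ)/def2-SVP in the gas phase, came out 0.4 kcal/mol too small, which counts as a hit.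

Each path can now be followed to its transition state. The bond orders are of Wiberg's kind, in the IAO basis and the charges are IAO charges, at B3LYP-D3(BJ)/def2-SVP. One saddle point has C5-C9 at 2.42 Å and N4-C3 at 2.24 Å at the transition state of the substituted carbon at carbon path. The other has C5-C3 at 2.23 Å and N4-C9 at 2.60 Å at the transition state of the substituted carbon at nitrogen path. Each pair names the two bonds set out at the fork. The transition state is early in both paths.

With both geometries in place, the energies can be set side by side. The substituted carbon at nitrogen path is favoured over the substituted carbon at carbon path, of the paths computed. In figures, the barrier in electronic energy above the separated molecules at ωB97M-V/def2-TZVP//B3LYP-D3(BJ)/def2-SVP in the gas phase of the substituted carbon at carbon path lies 2.9 kcal/mol above that of the substituted carbon at nitrogen path.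

Next come the charges at the two saddle points, beginning with the nitrogen end of the dipole. The charge on N4 at the transition state of the substituted carbon at carbon path, -0.33 e, is more positive than that at the transition state of the substituted carbon at nitrogen path, -0.36 e. At the carbon end of the dipole the calculation has C5 with a charge of -0.13 e at the transition state of the substituted carbon at carbon path and C5 with a charge of -0.11 e at the transition state of the substituted carbon at nitrogen path. On the path that joins C5 to C9, the alkene carbons carry C3 with a charge of -0.24 e at the transition state of the substituted carbon at carbon path and C9 with a charge of -0.06 e. On the path that joins C5 to C3, they carry C3 with a charge of -0.26 e at the transition state of the substituted carbon at nitrogen path and C9 with a charge of -0.04 e.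

The two products are `CCC(=O)[C@@:9]1(C)[CH:5]=[N:1][NH:4][CH2:3]1` and `CCC(=O)[C@:9]1(C)[CH2:3][CH:5]=[N:1][NH:4]1`, with C9 bonded to C5 in the former and to N4 in the latter. The reaction energy in electronic energy between the separate, relaxed molecules of the two sides at ωB97M-V/def2-TZVP//B3LYP-D3(BJ)/def2-SVP in the gas phase on the substituted carbon at carbon path, -64.6 kcal/mol, is higher than that on the substituted carbon at nitrogen path, -67.3 kcal/mol. For comparison, the barrier in electronic energy above the separated molecules at B3LYP-D3(BJ)/def2-SVP in the gas phase on the substituted carbon at carbon path, 3.4 kcal/mol, is higher than that on the substituted carbon at nitrogen path, -0.3 kcal/mol.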